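Exam question: which bonds change in the step `C[CH:5]=[CH2:3].ON[O:8][CH3:9]>>C[CH:5]([CH2:3][O:8]NO)[CH3:9]`, what is its barrier at two levels of theory, and where does that step stand among the steps of its class?

In this step C5-C9 forms and C3-O8 forms, C9-O8 breaks, and C5-C3 drops to a single bond. What changes in this step is this: a carbon-carbon bond forms, a carbon-oxygen bond forms, a carbon-oxygen bond breaks and a carbon-carbon double bond becomes a single bond; the class of this step holds steps that start from two molecules, taken from a public data set and computed anew, that share one pattern of such changes with it. The sorting looks at the changing bonds and at which of them share an atom, at nothing beyond in the molecules; the members hold up to 10 non-hydrogen atoms.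

One molecule, `[CH2:3]=[CH:5]C`, is propene, a chain of three carbons with its double bond between C5 and C3. C3 is the methylene end and bears two hydrogens; C5 bears one hydrogen and a methyl group. The other molecule, `[CH3:9][O:8]NO`, is an open chain of four non-hydrogen atoms. Its methyl carbon C9 bears three hydrogens and stands on O8, and O8 links C9 to a nitrogen that carries one hydrogen and a hydroxyl group. At the saddle point the reacting atoms C5, C3, O8 and C9 form a ring of four atoms. The new bonds of the product, `C[CH:5]([CH3:9])[CH2:3][O:8]NO`, join C5 to C9 and C3 to O8: C5 now bears two methyl groups, one hydrogen and C3, and O8 now links the methylene carbon C3 to the nitrogen.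

On geometries from B3LYP-D3(BJ)/def2-SVP throughout: electronic energies in the gas phase, with barriers from the separated molecules. 82.5 kcal/mol at M06-2X/def2-TZVP, 79.4 kcal/mol at ωB97M-V/def2-TZVP: this step's barrier moves by -3.1 kcal/mol between the two. The class's own record, 179 steps computed alike: a median move of -2.8 kcal/mol, eight of ten from -4.1 kcal/mol to -1.7 kcal/mol: this step lies inside that span. For a next step of this class computed alike, add the class's median to its barrier at M06-2X/def2-TZVP and allow 1.3 kcal/mol either way for the barrier at ωB97M-V/def2-TZVP: in the class itself that held for eight of ten or more of the steps. This step's own two misses: 3.1 kcal/mol with nothing added, 0.3 kcal/mol with the median added (79.7 kcal/mol against 79.4 kcal/mol); the second is within the allowance. This step belongs to the 179 steps counted.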